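`[N-:4]=[N+:5]=[O:3].CCOC(=O)[C:2]#[CH:6]`

An ethyl ester group stands on C2 and a hydrogen on C6 in the step `[N-:4]=[N+:5]=[O:3].CCOC(=O)[C:2]#[CH:6]>>CCOC(=O)[c:2]1[n:4][n:5][o:3][cH:6]1`. As drawn, from left to right, this step is a 1,3-dipolar cycloaddition of nitrous oxide to an alkyne. The nitrous oxide `[N-:4]=[N+:5]=[O:3]` is a three-atom chain joined by two double bonds, with N4 at one end bearing a formal negative charge, N5 in the middle bearing a formal positive charge, and O3 at the other end. The alkyne `CCOC(=O)[C:2]#[CH:6]` is terminal: C2 and C6 share a triple bond, and the carbonyl carbon of the ester is attached directly to C2. The product `CCOC(=O)[c:2]1[n:4][n:5][o:3][cH:6]1` is a neutral five-membered ring made up of O3, N5, N4, C2 and C6, with its two nitrogens adjacent. Two bonds are new on the product side: O3-C6 ties the oxygen end of the chain to the carbon bearing hydrogen, and N4-C2 ties the nitrogen end to the carbon bearing the ester. No drawn bond breaks. The triple bond C6-C2 and the double bonds O3-N5 and N5-N4 become bonds of the ring, and the two formal charges of the chain are gone. The comparison is of electronic energies in the gas phase; both levels are run on one set of geometries, from B3LYP-D3(BJ)/def2-SVP; reaction energies are differences between the separate, relaxed molecules of the two sides. This step's reaction energy is -45.9 kcal/mol at M06-2X/def2-TZVP and -48.9 kcal/mol at ωB97M-V/def2-TZVP; that is a shift of -3.0 kcal/mol. Among the 119 steps counted for this class, the median shift is -3.3 kcal/mol and eight of ten fall between -3.9 kcal/mol and -3.0 kcal/mol; this step is among those counted and lies at the upper end of that span. For a further step of this class, the class's rule gives that step's reaction energy at ωB97M-V/def2-TZVP as the one at M06-2X/def2-TZVP less 3.3 kcal/mol, give or take 0.6 kcal/mol, that span's farthest reach from its median; such a margin covers the move from one level to the other and says nothing of the error left at the second. Applied to this step, the rule turns -45.9 kcal/mol into -49.2 kcal/mol (less 3.3 kcal/mol); the value computed at ωB97M-V/def2-TZVP is -48.9 kcal/mol, 0.3 kcal/mol away, inside the margin; without the median shift the two values lie 3.0 kcal/mol apart.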